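Trifluoromethyl groups sit on two of the labelled carbons in `O=c1o[cH:3][cH:6][c:8](C(F)(F)F)[cH:7]1.FC(F)(F)[C:1]#[CH:5]>>O=C1O[C@H:3]2[CH:6]=[C:8](C(F)(F)F)[C@@H:7]1[CH:5]=[C:1]2C(F)(F)F`: on C8 of the pyrone and on C1 of the alkyne. As drawn, from left to right, this step is a Diels-Alder reaction of a 2-pyrone with an alkyne. The pyrone `O=c1[cH:7][c:8](C(F)(F)F)[cH:6][cH:3]o1` is a six-membered ring of one oxygen and five carbons, and its carbonyl carbon is bonded to the ring oxygen. C3 stands on the ring oxygen and bears one hydrogen. C6, also with one hydrogen, links C3 to C8. C7 bears one hydrogen and stands between C8 and the carbonyl carbon. The four carbons C3, C6, C8 and C7 make up the diene, with C3 and C7 as its ends, so the trifluoromethyl group on C8 stands on the carbon next to the end C7. The alkyne `[CH:5]#[C:1]C(F)(F)F` has a terminal carbon, C5, with one hydrogen, and an inner carbon, C1, with the trifluoromethyl group. Two bonds form. C7-C5 joins the ring carbon beside the carbonyl carbon to the alkyne carbon that bears hydrogen. C3-C1 joins the ring carbon beside the ring oxygen to the alkyne carbon that bears the trifluoromethyl group. In a Kekulé form of the pyrone, C6-C3 and C7-C8 are double bonds, and each drops to a single bond. C8-C6 rises to a double bond. C5-C1, a triple bond, becomes a double bond. The product `O=C1O[C@H:3]2[CH:6]=[C:8](C(F)(F)F)[C@@H:7]1[CH:5]=[C:1]2C(F)(F)F` holds a new six-membered carbon ring, bridged between C3 and C7 by the ring oxygen and the carbonyl carbon, and C3 and C7 are now saturated bridgehead carbons that each keep one hydrogen. Geometries from B3LYP-D3(BJ)/def2-SVP; on them electronic energies in the gas phase, barriers from the separated molecules. This step's barrier reads 22.9 kcal/mol at B3LYP/def2-SVP and 14.2 kcal/mol at B3LYP-D3(BJ)/def2-SVP, a move by -8.7 kcal/mol. The class's own record, 163 steps computed alike: a median move of -9.9 kcal/mol, eight of ten from -11.0 kcal/mol to -8.7 kcal/mol: this step lies at the upper edge of that span. The barrier at B3LYP/def2-SVP with the class's median added came within 1.2 kcal/mol of the barrier at B3LYP-D3(BJ)/def2-SVP in eight of ten or more of these steps: allow for as much on a next step of the class. On this step itself 22.9 kcal/mol with the median added gives 13.0 kcal/mol, 1.2 kcal/mol from the 14.2 kcal/mol at B3LYP-D3(BJ)/def2-SVP: within that allowance; without the median added the miss is 8.7 kcal/mol; this step is itself among the 163 steps counted.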